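`c1ccc([CH:4]=[N+:2]=[N-:1])cc1.C[C:9]1=[CH:6]C(=O)OC1=O`

Five atoms carry all the change in this step: N1, N2 and C4 of the diazo compound `c1ccc([CH:4]=[N+:2]=[N-:1])cc1`, and C6 and C9 of the anhydride `C[C:9]1=[CH:6]C(=O)OC1=O`. At the saddle point these reacting atoms form a ring of five. C4 bears the phenyl group and a hydrogen. C9 bears the methyl group, C6 a hydrogen, and each of the two sits next to a carbonyl group of the anhydride.

Read off the drawings, two new bonds are made. C4-C6 forms, and N1-C9 forms. Inside the anhydride, C6-C9 drops to a single bond. In the diazo unit, C4-N2 drops to a single bond. The result is `C[C@:9]12C(=O)OC(=O)[C@H:6]1[C@H:4](c1ccccc1)[N:2]=[N:1]2`, in which the newly made nitrogen ring shares the C6 and C9 edge with the anhydride ring, and the methyl group stands at a ring junction.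

The saddle point and the minima on both sides were optimised at B3LYP-D3(BJ)/def2-SVP in the gas phase. The two other levels are single points on those structures. What a synthetic chemist wants to know is plain. How high is the barrier at the geometry's own level? What do the two other levels give for it? How much energy does ring closure set free at each of them?

A word on conventions: what follows is electronic energy at B3LYP-D3(BJ)/def2-SVP in the gas phase wherever nothing else is named, with each barrier counted from the separated molecules. For the climb to the saddle point, the barrier in electronic energy above the separated molecules in the gas phase, always with the saddle point and the minima on both sides as optimised at B3LYP-D3(BJ)/def2-SVP, comes to 5.7 kcal/mol at B3LYP-D3(BJ)/def2-SVP, 8.4 kcal/mol at B3LYP-D3(BJ)/def2-TZVP and 6.9 kcal/mol at PBE0-D3(BJ)/def2-TZVP.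

Now the reaction energies. The geometry's own level yields a reaction energy of -24.0 kcal/mol in electronic energy between the separate, relaxed molecules of the two sides at B3LYP-D3(BJ)/def2-SVP in the gas phase. Next comes a reaction energy of -19.4 kcal/mol in electronic energy between the separate, relaxed molecules of the two sides at B3LYP-D3(BJ)/def2-TZVP//B3LYP-D3(BJ)/def2-SVP in the gas phase. The third entry is a reaction energy of -28.6 kcal/mol in electronic energy between the separate, relaxed molecules of the two sides at PBE0-D3(BJ)/def2-TZVP//B3LYP-D3(BJ)/def2-SVP in the gas phase.

That leaves the shifts of the barrier against the geometry's own level, in the same order of levels. Going from B3LYP-D3(BJ)/def2-SVP to B3LYP-D3(BJ)/def2-TZVP//B3LYP-D3(BJ)/def2-SVP, in electronic energy in the gas phase, raises the barrier, counted from the separated molecules, by 2.7 kcal/mol. Going from B3LYP-D3(BJ)/def2-SVP to PBE0-D3(BJ)/def2-TZVP//B3LYP-D3(BJ)/def2-SVP, in electronic energy in the gas phase, raises the barrier, counted from the separated molecules, by 1.2 kcal/mol.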